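Can you take me through `c1cc([C:8]2=[CH:4][C@@H:9]3O[C@H:6]2[CH:5]=[CH:7]3)co1>>[CH:7]#[CH:5].c1cc(-[c:8]2[cH:6]o[cH:9][cH:4]2)co1` and tell me how high its barrier is?

Gladly, and we begin with the drawing, because a great deal can be read from it. The starting material, `c1cc([C:8]2=[CH:4][C@@H:9]3O[C@H:6]2[CH:5]=[CH:7]3)co1`, is a bicycle. C6 and C9 are its two bridgeheads, each with one hydrogen, and a single oxygen atom links them. Two carbon bridges join the same bridgeheads. One bridge is C8 and C4, joined by a double bond. The other is C5 and C7, also joined by a double bond, and it carries hydrogens and nothing else. The one substituent is a furan ring, attached at C8 through a ring carbon that has one carbon between it and the ring oxygen. So C8, with the furan ring on it, stands next to bridgehead C6, and C4, with its single hydrogen, stands next to bridgehead C9. The bicycle has two five-membered rings, and the oxygen bridge belongs to both.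

Now look at the right-hand side. `[CH:7]#[CH:5]` is acetylene, and it holds C7 and C5. `c1cc(-[c:8]2[cH:4][cH:9]o[cH:6]2)co1` holds two furan rings joined by one bond: the substituent we began with and a new ring made of the oxygen, C6, C8, C4 and C9.

Next, count what has to change to get there. C6-C5 breaks and C9-C7 breaks, and those are the two bonds that break. C7-C5 rises to a triple bond in the same step. In the new ring, C6-C8 rises to a double bond, C4-C9 rises to a double bond, and C8-C4 drops to a single bond. Read from right to left, the drawing is a cycloaddition of acetylene across a furan ring, so our step is the reverse of one.

That brings us to your second question, the height of this step.

Each number in a solvent rests on single points at the gas-phase geometries, in electronic energy at B3LYP-D3(BJ)/def2-SVP, and is set against the gas phase; the barrier is counted from the minimum at the reactant end of the path; up to 0.5 kcal/mol counts as about the same. For this loss of acetylene, the calculation finds a barrier of 36.8 kcal/mol in the gas phase. In acetonitrile the conductor-like model leaves the barrier unchanged to the tenth of a kcal/mol and SMD raises it by 1.1 kcal/mol: the first counts as about the same as in the gas phase. In toluene the conductor-like model leaves the barrier unchanged to the tenth of a kcal/mol and SMD raises it by 1.5 kcal/mol: the first counts as about the same as in the gas phase. In the conductor-like model the barrier comes out about the same in acetonitrile and in toluene: 0.0 kcal/mol apart. The oxygen bridge keeps both of its bonds, to C6 and to C9, on the way to the new ring. By charge is meant the IAO charge. The labelled atoms are C4, C5, C6, C7, C8 and C9, the four carbons of the two bridges and the two bridgeheads: C6-C5 and C9-C7 break, C6-C8 and C4-C9 rise to double bonds, C8-C4 drops to a single bond and C7-C5 rises to a triple bond. Signs aside, the labelled atoms bear about as much charge at the transition state as at the reactant end of the path. In every 100 steps computed alike whose labelled atoms bear about as much charge, signs aside, at the transition state, acetonitrile in the conductor-like model lowers the barrier in 51, raises it in 16 and leaves it about the same in 33: this step belongs to the 33 with about the same barrier; in SMD acetonitrile raises this step's barrier.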